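Question: how high is the barrier of this step at the level of its optimised geometry, and what do the other levels give for it?

In the reactant `FC(F)(F)[C:1]([O:9][C@@H:5](c1ccc(Br)cc1)[CH:4]=[CH2:3])=[NH:6]`, C1 carries the trifluoromethyl group, a double bond to N6 and a single bond to O9. O9 leads on to C5, which bears a hydrogen, the bromophenyl ring and C4, and C4 is double-bonded to the methylene end C3. In the product `FC(F)(F)[C:1](=[O:9])[NH:6][CH2:3]/[CH:4]=[CH:5]/c1ccc(Br)cc1`, C1 still carries the trifluoromethyl group, now with a double bond to O9 and a single bond to N6, and N6 is joined to C3.

Reading one drawing against the other, O9-C5 breaks and N6-C3 forms. C1-O9 rises to a double bond and N6-C1 drops to a single bond. C5-C4 rises to a double bond and C4-C3 drops to a single bond.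

As drawn, from left to right, this step is a [3,3]-sigmatropic rearrangement of an allylic imidate to an amide (the Overman type).

At the saddle point the reacting atoms form a ring of six atoms, in a chair. That saddle point and the minima on both sides were optimised at B3LYP-D3(BJ)/def2-SVP in the gas phase. How high does the saddle point lie, and where does the product lie?

Unless something else is named, barriers are counted from the reactant at its lowest located minimum and given in electronic energy, in the gas phase, at B3LYP-D3(BJ)/def2-SVP. The calculation finds a barrier that comes to 27.2 kcal/mol in electronic energy above the reactant at its lowest located minimum at B3LYP-D3(BJ)/def2-SVP in the gas phase. The step ends with a reaction energy that comes to -23.1 kcal/mol in electronic energy between the reactant and the product, each at its lowest located minimum at B3LYP-D3(BJ)/def2-SVP in the gas phase.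

What does PBE0-D3(BJ)/def2-SVP give as a single point on these structures? Here the step has a barrier that comes to 31.8 kcal/mol in electronic energy above the reactant at its lowest located minimum at PBE0-D3(BJ)/def2-SVP//B3LYP-D3(BJ)/def2-SVP in the gas phase. Set against B3LYP-D3(BJ)/def2-SVP, PBE0-D3(BJ)/def2-SVP//B3LYP-D3(BJ)/def2-SVP raises the barrier, counted from the reactant at its lowest located minimum, by 4.6 kcal/mol; both barriers are in electronic energy in the gas phase. The product end of the step comes with a reaction energy that comes to -24.5 kcal/mol in electronic energy between the reactant and the product, each at its lowest located minimum at PBE0-D3(BJ)/def2-SVP//B3LYP-D3(BJ)/def2-SVP in the gas phase.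

And what does ωB97X-D/def2-TZVP give, again as a single point? This calculation yields a barrier that comes to 32.9 kcal/mol in electronic energy above the reactant at its lowest located minimum at ωB97X-D/def2-TZVP//B3LYP-D3(BJ)/def2-SVP in the gas phase. Set against B3LYP-D3(BJ)/def2-SVP, ωB97X-D/def2-TZVP//B3LYP-D3(BJ)/def2-SVP raises the barrier, counted from the reactant at its lowest located minimum, by 5.7 kcal/mol; both barriers are in electronic energy in the gas phase. For the product end there is a reaction energy that comes to -21.7 kcal/mol in electronic energy between the reactant and the product, each at its lowest located minimum at ωB97X-D/def2-TZVP//B3LYP-D3(BJ)/def2-SVP in the gas phase.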